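What the forecaster could see was the reaction as drawn, `CC(C)[C@H:6]1[CH:10]=[CH:2][CH2:8][CH:11]=[CH:7]1>>CC(C)[c:6]1[cH:10][cH:2][cH:8][cH:11][cH:7]1.[H][H]`, with the bonds that change. What it could not see was any number from the calculation.

Which atoms take part? The reactant `CC(C)[CH:6]1[CH:10]=[CH:2][CH2:8][CH:11]=[CH:7]1` is a ring of six carbons. C6 bears the isopropyl group and H6, and C8 stands opposite it and bears H8. C6 is joined to C10 and C7, and C8 is joined to C2 and C11. The double bonds of the drawing are C10-C2 and C11-C7. On the right stand `CC(C)[c:6]1[cH:10][cH:2][cH:8][cH:11][cH:7]1` and `[H][H]`. Two bonds break, H6-C6 and C8-H8, and one forms, H6-H8.

The step drawn here, read from left to right, is a loss of dihydrogen from a cyclohexa-1,4-diene to an arene.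

What should the changing bonds look like at the top of the path? The forecaster pictured the two hydrogens leaving across the ring through a single cyclic transition state. It expected H6-C6 to be clearly stretched there. It expected H6-H8 to be clearly bonding but well beyond its final length.

Where on the path should that structure lie? The forecaster concluded that stretched carbon-hydrogen bonds and a partly formed new bond would make the transition state central.

What should the climb cost? The forecaster reasoned that the barrier would come from two carbon-hydrogen bonds breaking at once while the new bond would still be short of its full strength, though it mistook those two for strong ones, when they are doubly allylic and weak for their kind.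

Now the new bond in the calculation. The molecule of hydrogen that departs has H6-H8 measuring 0.76 Å at the product end of the path. Back along the path the computed structure has H6-H8 measuring 1.04 Å at the transition state. The forecast of 1.03 Å for H6-H8 came out 0.01 Å too short, which counts as a hit.

The bond to H6 comes next. It opens with H6-C6 measuring 1.11 Å at the reactant end of the path, and the saddle point of the calculation has H6-C6 measuring 1.51 Å at the transition state. The forecast of 1.48 Å for H6-C6 came out 0.03 Å too short, which counts as a hit.

On the other side of the ring the path starts from C8-H8 measuring 1.11 Å at the reactant end of the path. H6-C6 at the transition state, 1.51 Å, and C8-H8, 1.48 Å, are about the same.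

What is the shape of the saddle point? By bond order is meant the Wiberg bond order in the IAO basis, by charge the IAO charge, at B3LYP-D3(BJ)/def2-SVP. The optimised structure has an H6-H8 bond order of 0.41 at the transition state, beside an H6-C6 bond order of 0.46 and a C8-H8 bond order of 0.47. Counted from one end of the path to the other, H6-H8 has made 41% of its change in bond order. For the bonds to carbon, H6-C6 has made 50% of its change in bond order, and C8-H8 has made 49% of its change in bond order. The three forming and breaking bonds have made 47% of their change in bond order on average. The blind forecast that the transition state would be central holds: this is a central transition state.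

Do the two carbons part from their hydrogens in one movement? The path runs in one stage, and along the path H6-C6 and C8-H8 change together. H6-C6 and C8-H8 are about equally far along at the transition state.

The ring itself is the next matter. Beside C6 the computed saddle point has a C6-C10 bond order of 1.17 at the transition state and a C6-C7 bond order of 1.16. Beside C8 come a C2-C8 bond order of 1.18 and a C8-C11 bond order of 1.18. The pair that the drawing shows double carries a C10-C2 bond order of 1.72 and a C11-C7 bond order of 1.72.

What of the charges on the departing hydrogens? H6 carries a charge of 0.12 e on H6 at the reactant end of the path, and next a charge of 0.02 e on H6 at the transition state. H8 carries a charge of 0.13 e on H8 at the reactant end of the path, and next a charge of 0.04 e on H8 at the transition state.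

How high is the climb? What follows is electronic energy at ωB97M-V/def2-TZVP on geometries from B3LYP-D3(BJ)/def2-SVP in the gas phase wherever nothing else is named, with each barrier counted from the reactant at its lowest located minimum. The step as a whole has a reaction energy in electronic energy between the separate, relaxed molecules of the two sides at ωB97M-V/def2-TZVP//B3LYP-D3(BJ)/def2-SVP in the gas phase that comes to -0.3 kcal/mol. Keeping the structures of the saddle point and of the minima on both sides as B3LYP-D3(BJ)/def2-SVP gave them, the barrier in electronic energy above the reactant at its lowest located minimum in the gas phase is 45.3 kcal/mol at B3LYP-D3(BJ)/def2-SVP, 49.6 kcal/mol at B3LYP/6-31G(d), 49.2 kcal/mol at M06-2X/6-311+G(d,p), 50.1 kcal/mol at ωB97X-D/def2-SVP and 48.5 kcal/mol at ωB97M-V/def2-TZVP. The blind forecast of 45.0 kcal/mol for the barrier in electronic energy above the reactant at its lowest located minimum at ωB97M-V/def2-TZVP//B3LYP-D3(BJ)/def2-SVP in the gas phase came out 3.5 kcal/mol too low.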